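What sits on the reacting atoms? In `C[C:8]1=[CH:4][CH:9]=[CH:6]C1` the carbons C8, C4, C9 and C6 lie in a five-membered ring, and C8 bears a methyl group. In `O=C/[CH:7]=[CH:5]/Cl` C7 bears the aldehyde group and C5 the chlorine. The product `C[C@:8]12C[C@H:6]([CH:9]=[CH:4]1)[C@H:5](Cl)[C@H:7]2C=O` has two new bonds: C8-C7 forms and C6-C5 forms. C4-C9 rises to a double bond, while C8-C4, C9-C6 and C7-C5 each drop to a single bond. At the transition state the reacting atoms form a ring of six atoms, in the exo arrangement, with the aldehyde's carbonyl group s-cis to the C7-C5 double bond.

How high would one put the climb from the structures alone? The forecaster reasoned that the ring keeps the four carbons ready to react, so that no cost of reshaping should arise. It thought that the aldehyde group draws electron density from the alkene and that the two molecules should pair well. The methyl group on C8 was expected to help the barrier a little electronically but to hamper the approach of C7. The forecaster concluded that the barrier should be typical of such a cycloaddition with substituents. For the reaction energy, the forecaster reasoned that two pi bonds become two sigma bonds and that chlorine and aldehyde should change the release of energy very little.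

A convention comes before any energy: the level is ωB97M-V/def2-TZVP//B3LYP-D3(BJ)/def2-SVP in the gas phase and the energies are given in electronic energy, unless something else is named; a barrier is counted from the separated molecules. The saddle point then has a barrier in electronic energy above the separated molecules at ωB97M-V/def2-TZVP//B3LYP-D3(BJ)/def2-SVP in the gas phase that comes to 13.4 kcal/mol. On the climb, the blind forecast of 15.0 kcal/mol for the barrier in electronic energy above the separated molecules at ωB97M-V/def2-TZVP//B3LYP-D3(BJ)/def2-SVP in the gas phase lies 1.6 kcal/mol over the calculated value and counts as a hit. The far side of the step lies at a reaction energy of -30.1 kcal/mol in electronic energy between the separate, relaxed molecules of the two sides at ωB97M-V/def2-TZVP//B3LYP-D3(BJ)/def2-SVP in the gas phase. The blind forecast of -30.0 kcal/mol for the reaction energy in electronic energy between the separate, relaxed molecules of the two sides at ωB97M-V/def2-TZVP//B3LYP-D3(BJ)/def2-SVP in the gas phase lies 0.1 kcal/mol over the calculated value and counts as a hit.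

What does the kind of energy do to this number? With zero-point energy, going from electronic energy to electronic energy with zero-point energy at B3LYP-D3(BJ)/def2-SVP in the gas phase raises the barrier, counted from the separated molecules, by 2.0 kcal/mol. For the enthalpy, going from electronic energy to enthalpy at B3LYP-D3(BJ)/def2-SVP in the gas phase raises the barrier, counted from the separated molecules, by 1.1 kcal/mol. The free energy of activation is the free energy of the saddle point minus that of the starting molecules, thermal and entropic terms included, at a stated temperature and standard state. In its harmonic form the calculation gives a barrier in free energy (harmonic, 1 atm) above the separated molecules at ωB97M-V/def2-TZVP//B3LYP-D3(BJ)/def2-SVP in the gas phase that comes to 28.8 kcal/mol. Treating the low modes differently leaves a barrier in free energy (low modes after Grimme, 1 atm) above the separated molecules at ωB97M-V/def2-TZVP//B3LYP-D3(BJ)/def2-SVP in the gas phase that comes to 29.1 kcal/mol. At the other standard state the same treatment yields a barrier in free energy (low modes after Grimme, 1 M) above the separated molecules at ωB97M-V/def2-TZVP//B3LYP-D3(BJ)/def2-SVP in the gas phase that comes to 27.2 kcal/mol.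

What do other levels make of the same geometries? Side by side, on the geometries optimised at B3LYP-D3(BJ)/def2-SVP, the saddle point's and those of the minima on both sides, the barrier in electronic energy above the separated molecules in the gas phase comes to 6.4 kcal/mol at B3LYP-D3(BJ)/def2-SVP, 13.2 kcal/mol at M06-2X/def2-TZVP, 4.3 kcal/mol at PBE0-D3(BJ)/def2-SVP, 10.7 kcal/mol at ωB97X-D/def2-SVP and 13.4 kcal/mol at ωB97M-V/def2-TZVP.

What do the continuum models of a solvent add? For one model of acetonitrile, going from the gas phase to a conductor-like polarizable continuum model of acetonitrile at B3LYP-D3(BJ)/def2-SVP, in electronic energy, moves the barrier, counted from the separated molecules, by 0.6 kcal/mol, which counts as about the same. For the other, going from the gas phase to the SMD (solvation model based on density) continuum model of acetonitrile at B3LYP-D3(BJ)/def2-SVP, in electronic energy, raises the barrier, counted from the separated molecules, by 1.3 kcal/mol. For toluene, going from the gas phase to the SMD (solvation model based on density) continuum model of toluene at B3LYP-D3(BJ)/def2-SVP, in electronic energy, raises the barrier, counted from the separated molecules, by 1.3 kcal/mol.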